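Let us put up the bonds that have to be made and broken in `CC(C)(C1CC1)[C:1]#[CH:8].C[B:9](C)[Cl:2]>>CC(C)(C1CC1)/[C:1](=[CH:8]/[Cl:2])[B:9](C)C`: C1-B9 and C8-Cl2 form, and B9-Cl2 breaks. B9 stands in two of these three bonds, and so does Cl2. On the left we have two molecules. The alkyne `CC(C)(C1CC1)[C:1]#[CH:8]` has its triple bond between C1 and C8; C8 is the terminal carbon and carries a hydrogen, and C1 is joined to a quaternary carbon bearing two methyl groups and a cyclopropane ring of three carbons. The boron compound `C[B:9](C)[Cl:2]` has B9 bonded to two methyl groups and to Cl2. On the right, `CC(C)(C1CC1)/[C:1](=[CH:8]/[Cl:2])[B:9](C)C` keeps C1 and C8 joined, now drawn with a double bond; B9, with its two methyl groups, is bonded to C1, and Cl2 is bonded to C8, which keeps its hydrogen. So each end of the triple bond takes one new atom, and the two atoms taken were bonded to each other on the left.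

The step drawn here, read from left to right, is a haloboration of an alkyne, boron and the halogen adding to one side over four centres.

Three things are open for us: the place of the transition state on the path, its height, and the progress of the bonds there. We fix our terms now. Unless something else is named, an energy here is an electronic energy at B3LYP-D3(BJ)/def2-SVP in the gas phase and a barrier is counted from the complex of the two partners. By bond order is meant the Wiberg bond order in the IAO basis, by charge the IAO charge.

Then we walk from the reactant end. Three distances stay on the board, C1-B9, C8-Cl2 and B9-Cl2. 2% into the stretch of the path in which the bonds change, the electronic energy at B3LYP-D3(BJ)/def2-SVP in the gas phase stands at 9.4 kcal/mol above the complex of the two partners; C1-B9 is 2.62 Å long (bond order 0.07), C8-Cl2 is 2.91 Å long (0.01), B9-Cl2 is 1.82 Å long (1.08).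

Where does the transition state lie? 47% of the stretch of the path in which the bonds change lies before the transition state.

How high does it stand? The calculation gives a barrier of 23.6 kcal/mol above the complex of the two partners, in electronic energy at B3LYP-D3(BJ)/def2-SVP in the gas phase. Beside it we write a barrier of 25.0 kcal/mol above the complex of the two partners, in electronic energy at ωB97M-V/def2-TZVP//B3LYP-D3(BJ)/def2-SVP in the gas phase.

How far have the three bonds come at that saddle point? The three forming and breaking bonds have made 42% of their change in bond order at the transition state, on average: by that measure (under 40% early, over 60% late) it is central; where it lies on the way, in per cent of the stretch, is another measure.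

Which of the two new bonds, C1-B9 or C8-Cl2, has come further there? At the transition state, C1-B9 is further along than C8-Cl2.

Along the path the bonds change in one stage.

Now we return to C1, C8, B9 and Cl2 and look at them on the product side of the saddle point. 74% into the stretch of the path in which the bonds change, the electronic energy at B3LYP-D3(BJ)/def2-SVP in the gas phase stands at 10.1 kcal/mol above the complex of the two partners; C1-B9 is 1.60 Å long (bond order 0.89), C8-Cl2 is 1.93 Å long (0.86), B9-Cl2 is 2.31 Å long (0.34). From the point at 74% of that stretch the energy has 14.4 kcal/mol yet to fall to the minimum at the product end of the path. The step comes with a reaction energy that comes to -4.3 kcal/mol between the minima at the two ends of the path, in electronic energy at B3LYP-D3(BJ)/def2-SVP in the gas phase.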